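How far can the median barrier of a reaction class stand in for the barrier of one of its members? The question is put here to a rearrangement of one molecule, `N/[C:1](O)=[C:3](/N)[CH2:9][C:4](=O)O>>N[C:1](O)([C:4](=O)O)[C:3](N)=[CH2:9]`.

The reactant `N/[C:1](O)=[C:3](/N)[CH2:9][C:4](=O)O` has a double bond between C1 and C3. C1 bears an amino group and a hydroxyl group, C3 bears an amino group and the methylene carbon C9, and C9 is bonded to C4, the carbon of the carboxylic acid group. In the product `[CH2:9]=[C:3](N)[C:1](N)(O)[C:4](=O)O` the acid group stands on C1. Two events are read directly off the drawings: C4-C1 forms, and C9-C4 breaks. The acid carbon thus moves from one end of the three-carbon unit C9, C3, C1 to the other. Along with this, C9-C3 rises to a double bond and C1-C3 drops to a single bond. The reacting atoms C1, C3, C9 and C4 form a ring of four atoms at the transition state.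

To which set of reactions does this rearrangement belong, and over which of them are the statistics counted? The class is defined by the bonds that form, break and change their bond order (C4-C1 forms, C9-C4 breaks, and C9-C3 and C1-C3 change their bond order), by one reactant molecule and by the RGD1 data set, computed anew at B3LYP-D3(BJ)/def2-SVP; nothing else is shared by rule. The numbers of the class are counted over 55 of the reactions of this class from the RGD1 data set that we have computed anew, each with a path of our own that joins its two ends.

A barrier needs a convention: energies are given in electronic energy at ωB97M-V/def2-TZVP//B3LYP-D3(BJ)/def2-SVP in the gas phase, unless something else is named, and a barrier is counted from the minimum at the reactant end of the path. On this footing the anchor of the estimate is a median barrier of the class of 66.0 kcal/mol in electronic energy above the minimum at the reactant end of the path. How high does the card place this particular reaction when the reaction itself is withheld from the count? In the event, the class card's estimate of 66.2 kcal/mol for the barrier in electronic energy above the minimum at the reactant end of the path at ωB97M-V/def2-TZVP//B3LYP-D3(BJ)/def2-SVP in the gas phase, made without this reaction, came out 10.0 kcal/mol too high. What error does such a procedure carry over the whole set? The count yields a mean absolute error of 13.1 kcal/mol for the card's own estimate of the barrier in electronic energy (the median of the other members), each member left out in turn.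

What does the path of this reaction itself give? The calculation finds a 56.2 kcal/mol barrier in electronic energy above the minimum at the reactant end of the path at ωB97M-V/def2-TZVP//B3LYP-D3(BJ)/def2-SVP in the gas phase. The two ends of the path are separated by a reaction energy of 1.4 kcal/mol in electronic energy between the minima at the two ends of the path at ωB97M-V/def2-TZVP//B3LYP-D3(BJ)/def2-SVP in the gas phase.

The same procedure can be applied to geometry. How long are the two changing bonds at the saddle points of the class? For the forming bond the statistics contain a median C4-C1 length of 1.96 Å at the transition states of the class, between a 10th-percentile C4-C1 length of 1.73 Å and a 90th-percentile C4-C1 length of 2.38 Å. For the breaking bond the range runs from a 10th-percentile C9-C4 length of 1.76 Å to a 90th-percentile C9-C4 length of 2.33 Å. Where do the card's estimates place the two bonds of this reaction? For the forming bond, the class card's estimate of 1.98 Å for C4-C1 at the transition state, made without this reaction, came out 0.25 Å too long. For the breaking bond, the class card's estimate of 1.96 Å for C9-C4 at the transition state, made without this reaction, came out 0.20 Å too long. The optimised saddle point of this reaction has lengths of 1.73 Å for C4-C1 and 1.76 Å for C9-C4 at the transition state.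

Which of the two bonds has come further there, and where on the path does the saddle point lie? For this purpose, bond orders are Wiberg bond orders in the IAO basis, at B3LYP-D3(BJ)/def2-SVP. By that measure, C4-C1 is further along than C9-C4 at the transition state, and the saddle point is central.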